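In `CC(C)(C)[C:6]1=[CH:4][CH2:5][O:2][S@:9](=O)[CH2:1]1` two single bonds of the six-membered ring have to go: C1-S9 breaks and C5-O2 breaks. What stays behind is redrawn. C1-C6 rises to a double bond, C4-C5 rises to a double bond, C6-C4 drops to a single bond, and O2-S9 rises to a double bond. The ring thus falls apart into the diene `[CH2:5]=[CH:4][C:6](=[CH2:1])C(C)(C)C` and sulfur dioxide, `O=S=O`. At the saddle point the reacting atoms form a ring of six atoms, and the arrangement is classed as endo. The tert-butyl group on C6 takes no part in the bond changes as drawn.

How high is the saddle point above the ring, and how does that figure depend on the kind of energy quoted and on the level at which it is evaluated? A convention is needed at this point: unless something else is named, an energy here is an electronic energy at ωB97M-V/def2-TZVP on geometries from B3LYP-D3(BJ)/def2-SVP in the gas phase, and a barrier is counted from the reactant at its lowest located minimum. Under it the calculation yields a barrier in electronic energy above the reactant at its lowest located minimum at ωB97M-V/def2-TZVP//B3LYP-D3(BJ)/def2-SVP in the gas phase that comes to 24.6 kcal/mol.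

The kinds of energy are taken in turn, starting from the bare electronic value. With vibrational corrections from the geometry's own level, going from electronic energy to electronic energy with zero-point energy at B3LYP-D3(BJ)/def2-SVP in the gas phase lowers the barrier, counted from the reactant at its lowest located minimum, by 1.5 kcal/mol. The corresponding quantity is a barrier in electronic energy with zero-point energy above the reactant at its lowest located minimum at ωB97M-V/def2-TZVP//B3LYP-D3(BJ)/def2-SVP in the gas phase that comes to 23.0 kcal/mol. The enthalpy of activation is the difference in enthalpy between the transition state and the reactant, that is, the electronic difference with zero-point and thermal contributions added on both sides. For this step, going from electronic energy to enthalpy at B3LYP-D3(BJ)/def2-SVP in the gas phase lowers the barrier, counted from the reactant at its lowest located minimum, by 1.5 kcal/mol, and the computed result is a barrier in enthalpy above the reactant at its lowest located minimum at ωB97M-V/def2-TZVP//B3LYP-D3(BJ)/def2-SVP in the gas phase that comes to 23.1 kcal/mol. Next comes the free energy. Here going from electronic energy to free energy (harmonic, 1 atm) at B3LYP-D3(BJ)/def2-SVP in the gas phase lowers the barrier, counted from the reactant at its lowest located minimum, by 1.6 kcal/mol. What does a change of standard state do to a step with a single reactant? In the computed values, going from electronic energy to free energy (harmonic, 1 M) at B3LYP-D3(BJ)/def2-SVP in the gas phase lowers the barrier, counted from the reactant at its lowest located minimum, by 1.6 kcal/mol.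

The level of theory is the other variable examined. On unchanged geometries, the barrier in electronic energy above the reactant at its lowest located minimum in the gas phase, always with the saddle point and the minima on both sides as optimised at B3LYP-D3(BJ)/def2-SVP, comes to 19.9 kcal/mol at B3LYP-D3(BJ)/def2-SVP, 18.9 kcal/mol at B3LYP-D3(BJ)/6-31G(d), 25.3 kcal/mol at ωB97X-D/6-311+G(d,p) and 24.6 kcal/mol at ωB97M-V/def2-TZVP. As shifts, set against B3LYP-D3(BJ)/def2-SVP, B3LYP-D3(BJ)/6-31G(d)//B3LYP-D3(BJ)/def2-SVP moves the barrier, counted from the reactant at its lowest located minimum, by 1.0 kcal/mol, which counts as about the same, both in electronic energy in the gas phase. By the same reckoning, set against B3LYP-D3(BJ)/def2-SVP, ωB97X-D/6-311+G(d,p)//B3LYP-D3(BJ)/def2-SVP raises the barrier, counted from the reactant at its lowest located minimum, by 5.4 kcal/mol, both in electronic energy in the gas phase.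

There remains the treatment of the low-frequency modes, for which the calculation returns a barrier in free energy (low modes after Grimme, 1 atm) above the reactant at its lowest located minimum at ωB97M-V/def2-TZVP//B3LYP-D3(BJ)/def2-SVP in the gas phase that comes to 23.0 kcal/mol.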